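How far does the barrier of this step depend on the kind of calculation, and what do I allow for on a next step of its class?

Start with the drawing and read off what sits at each reacting atom: `C[C:9](=O)[O:5]/[C:6](C)=[N:4]/c1ccoc1>>C[C:9](=O)[N:4](c1ccoc1)[C:6](C)=[O:5]`. As drawn, from left to right, this step is a Mumm rearrangement.

In the reactant, C9 is the carbon of an acetyl group: it carries a methyl group and a doubly bonded oxygen, and its third bond runs to O5. O5 links two carbons, C9 on one side and C6 on the other. C6 carries a methyl group of its own and is doubly bonded to N4. N4 has two neighbours, C6 and a furan ring, and it carries no hydrogen. The furan is a five-membered ring of four carbons and one oxygen, and the nitrogen stands on a ring carbon that is one atom removed from the ring oxygen. None of the ring's bonds is among those that change.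

Now follow the acetyl group. It starts on O5 and ends on N4, the two atoms that flank C6. The new bond N4-C9 forms, and O5-C9 breaks. C6 keeps both of its neighbours: C6-O5 rises to a double bond, and C6-N4 drops to a single bond. No hydrogen moves, and no other molecule takes part, so reactant and product are isomers. What is new in the product is a nitrogen with three carbon neighbours: N4 bears two acetyl groups and the furan ring, and O5 is now the carbonyl oxygen on C6.

Gas phase, electronic energies, barriers from the reactant at its lowest located minimum; the geometries come from B3LYP-D3(BJ)/def2-SVP. From B3LYP/def2-SVP to B3LYP-D3(BJ)/def2-SVP this step's barrier goes from 18.4 kcal/mol to 17.3 kcal/mol: by -1.1 kcal/mol. Eight of ten of the 96 steps of its class computed alike show a move between -1.9 kcal/mol and +0.3 kcal/mol, with a median of -0.9 kcal/mol: this step lies inside that span. What to allow for on a next step of this class computed alike: 1.2 kcal/mol around the barrier at B3LYP/def2-SVP with the class's median added, as in eight of ten or more of these steps. On this step itself 18.4 kcal/mol with the median added gives 17.5 kcal/mol, 0.2 kcal/mol from the 17.3 kcal/mol at B3LYP-D3(BJ)/def2-SVP: within that allowance; with nothing added the two barriers lie 1.1 kcal/mol apart; this step is one of the 96 steps counted.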